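Two bonds form and two break in `COC(=O)c1cn[nH:7][c:1](=[O:6])c1.[OH2:2]>>COC(=O)c1cn[n:7][c:1]([OH:6])c1.[OH2:2]`: H7-O2 forms, O6-H2 forms, H7-N7 breaks, O2-H2 breaks.

As drawn, from left to right, this step is a tautomerisation by a 1,3-proton shift over one relay molecule.

I read the structures. H7 is bonded to N7, N7 is bonded to C1, and C1 carries O6. On the other side, the water oxygen O2 carries H2. So O2 gives H2 to O6 and takes H7 from N7. C1-O6 drops to a single bond. The ester group takes no part in the bonds that change.

I commit to that picture and turn to the climb. How high is the saddle point? What happens to that figure when I change the kind of energy? What happens when I move the zero of the count?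

I need a convention now. What follows is electronic energy at ωB97M-V/def2-TZVP on geometries from B3LYP-D3(BJ)/ma-def2-SVP (with p functions on hydrogen) in a conductor-like polarizable continuum model of water wherever nothing else is named, with each barrier counted from the separated molecules; the geometries were optimised in that medium too.

I start with the plain case, a 13.8 kcal/mol barrier at ωB97M-V/def2-TZVP//B3LYP-D3(BJ)/ma-def2-SVP (with p functions on hydrogen) in a conductor-like polarizable continuum model of water, in electronic energy, above the separated molecules.

Now I bring in the vibrations at their zero point. I write down an 11.8 kcal/mol barrier at ωB97M-V/def2-TZVP//B3LYP-D3(BJ)/ma-def2-SVP (with p functions on hydrogen) in a conductor-like polarizable continuum model of water, in electronic energy with zero-point energy, above the separated molecules.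

Enthalpy is next on my list. Here I have a 10.4 kcal/mol barrier at ωB97M-V/def2-TZVP//B3LYP-D3(BJ)/ma-def2-SVP (with p functions on hydrogen) in a conductor-like polarizable continuum model of water, in enthalpy, above the separated molecules.

Free energy comes next, with every mode harmonic. The calculation gives a 21.6 kcal/mol barrier at ωB97M-V/def2-TZVP//B3LYP-D3(BJ)/ma-def2-SVP (with p functions on hydrogen) in a conductor-like polarizable continuum model of water, in free energy (harmonic, 1 atm), above the separated molecules.

I change the treatment of the low modes and keep the standard state. The count becomes a 21.9 kcal/mol barrier at ωB97M-V/def2-TZVP//B3LYP-D3(BJ)/ma-def2-SVP (with p functions on hydrogen) in a conductor-like polarizable continuum model of water, in free energy (low modes after Grimme, 1 atm), above the separated molecules.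

One choice remains. The standard state of a free energy for dissolved molecules is the reference concentration or pressure at which each species is taken to be present.

I switch it and return to the harmonic modes. That yields a 19.7 kcal/mol barrier at ωB97M-V/def2-TZVP//B3LYP-D3(BJ)/ma-def2-SVP (with p functions on hydrogen) in a conductor-like polarizable continuum model of water, in free energy (harmonic, 1 M), above the separated molecules.

With the low modes treated again, I arrive at a 20.0 kcal/mol barrier at ωB97M-V/def2-TZVP//B3LYP-D3(BJ)/ma-def2-SVP (with p functions on hydrogen) in a conductor-like polarizable continuum model of water, in free energy (low modes after Grimme, 1 M), above the separated molecules.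

From where do I count? So far I have started from the water and the ring compound apart. The two partners can also form a complex, and that complex is a second zero.

Counting from there, I get an 18.8 kcal/mol barrier at ωB97M-V/def2-TZVP//B3LYP-D3(BJ)/ma-def2-SVP (with p functions on hydrogen) in a conductor-like polarizable continuum model of water, in electronic energy, above the complex of the two partners.

For free energy on this zero, I take a 16.1 kcal/mol barrier at ωB97M-V/def2-TZVP//B3LYP-D3(BJ)/ma-def2-SVP (with p functions on hydrogen) in a conductor-like polarizable continuum model of water, in free energy (low modes after Grimme, 1 M), above the complex of the two partners.

How far apart do the two zeros lie? Counted from the complex of the two partners the barrier in electronic energy at B3LYP-D3(BJ)/ma-def2-SVP (with p functions on hydrogen) in a conductor-like polarizable continuum model of water is 5.1 kcal/mol higher than counted from the separated molecules. One caution: in a basis of this size each partner borrows the other's basis functions once the two are close, which lowers the complex and the transition state by a few kcal/mol against the separated molecules (basis-set superposition).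

Where does the step lead? At the other end of the path, O6 carries the former H2 and O2 carries the former H7.

The step has a 6.0 kcal/mol reaction energy at ωB97M-V/def2-TZVP//B3LYP-D3(BJ)/ma-def2-SVP (with p functions on hydrogen) in a conductor-like polarizable continuum model of water, in electronic energy, between the minima at the two ends of the path.

I also note a 7.8 kcal/mol reaction energy at B3LYP-D3(BJ)/ma-def2-SVP (with p functions on hydrogen) in a conductor-like polarizable continuum model of water, in electronic energy, between the minima at the two ends of the path.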